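An amino group and an allyl chain share one carbon in this step, `C=C[CH2:3][C:2](=[C:8]=N)[NH2:7]>>[H]/N=[C:8](\[C-:2]=[NH2+:7])[CH2:3]C=C`. By its class are meant the steps of two public data sets, computed anew, that share its pattern of bonds formed, broken and changed in order between the same elements. The reactant, `C=C[CH2:3][C:2]([NH2:7])=[C:8]=N`, is an open-chain molecule with a cumulated run of three atoms: C2 is doubly bonded to C8, and C8 is doubly bonded to a nitrogen that carries one hydrogen. C2 also holds N7, the amino nitrogen with its two hydrogens, and C3, the methylene carbon of the allyl chain. C8 holds nothing beyond C2 and that nitrogen. C3 carries two hydrogens and a vinyl group, and the double bond of the vinyl group is drawn the same on both sides of the arrow. The reactant carries no formal charges. One bond breaks and one forms: C3-C2 breaks and C3-C8 forms, which takes the allyl chain from C2 to its neighbour C8. C2-C8 drops to a single bond, and C2-N7 rises to a double bond. The ring of reacting atoms at the saddle point has three members, C2, C3 and C8, and C2-N7 lies outside it. The nitrogen on C8 stays doubly bonded to it and keeps its hydrogen, and N7 keeps both of its hydrogens, which makes reactant and product isomers. New in the product, `[H]/N=[C:8](\[C-:2]=[NH2+:7])[CH2:3]C=C`, is a C8 bearing the allyl chain, and a C2 bearing nothing but C8 and N7, with a formal negative charge on C2 and a formal positive charge on N7. Electronic energies in the gas phase, barriers from the minimum at the reactant end of the path; both levels on geometries from B3LYP-D3(BJ)/def2-SVP. Between M06-2X/def2-TZVP and ωB97M-V/def2-TZVP this step's barrier moves by +0.8 kcal/mol: from 47.9 kcal/mol to 48.7 kcal/mol. The class's own record, 116 steps computed alike: a median move of -0.3 kcal/mol, eight of ten from -1.1 kcal/mol to +0.6 kcal/mol: this step lies over the upper end of that span. A small median move, -0.3 kcal/mol: what counts on a next step of this class computed alike is the allowance, 0.9 kcal/mol around the barrier at M06-2X/def2-TZVP with the median added: it held in eight of ten or more of these steps. For this step the sum is 47.6 kcal/mol and the barrier at ωB97M-V/def2-TZVP 48.7 kcal/mol: 1.1 kcal/mol apart, outside the allowance; taken as it is, the barrier at M06-2X/def2-TZVP misses that at ωB97M-V/def2-TZVP by 0.8 kcal/mol; this step is one of the 116 steps counted.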